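`Cl[C:4]1=[C:10](c2ccccn2)[O:6][C:7](=[O:1])[C:2]1=[O:5]>>[O+:1]#[C-:7].Cl[C:4]([C:10](c1ccccn1)=[O:6])=[C:2]=[O:5]`

`Fc1ccc([C:10]2=[C:4](Cl)[C:2](=[O:5])[C:7](=[O:1])[O:6]2)cc1>>[O+:1]#[C-:7].Fc1ccc([C:10](=[O:6])[C:4](Cl)=[C:2]=[O:5])cc1`

Taken from left to right as drawn, the one reaction is a loss of carbon monoxide from a furan-2,3-dione to an alpha-oxoketene and so is the other.

The single change between the two structures is the group on C10: a pyridine ring joined through the carbon beside its nitrogen in the 2-pyridyl member, and a benzene ring with fluorine at the position opposite the point of attachment in the 4-fluorophenyl member. On the left-hand side of each reaction stands one molecule, a five-membered ring of C2, C4, C10, O6 and C7, in which C2 bears O5, C7 bears O1 and C4 bears chlorine. On the right-hand side stand two molecules: carbon monoxide, made of C7 and O1, and an open chain in which C2 and C4 form the ketene unit and C10 is a ketone carbon carrying O6.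

The bonds that change are the same in both members. O6-C7 and C7-C2 break, and the ring is gone. O6-C10 rises to a double bond, C2-C4 rises to a double bond, and C4-C10 drops to a single bond. C7-O1 is drawn double on the left-hand side and triple on the right-hand side.

The changed group sits on C10 on both sides, and C10 is itself an atom whose bonds change. On the left-hand side it is a ring carbon bonded to O6 and C4, with O6 linking it to C7. On the right-hand side it is the ketone carbon of the open chain, next to C4 of the ketene unit. The carbon monoxide carries no part of the group.

For both members the reaction energy is taken between the separate, relaxed molecules of the two sides, right-hand side less left-hand side; neither the kind of energy nor the level changes: each number is an electronic reaction energy at B3LYP-D3(BJ)/def2-SVP; the four numbers rest on the structures optimised in the gas phase; reaction energies are ranked with their signs, the more negative being the lower, and not ranked at 1.0 kcal/mol or less apart.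

In the gas phase the reaction energy of the 2-pyridyl member is 27.8 kcal/mol and that of the 4-fluorophenyl member 29.0 kcal/mol, so that the 2-pyridyl member lies 1.2 kcal/mol lower.

Taken in a conductor-like polarizable continuum model of toluene, the reaction energy is 29.1 kcal/mol in the 2-pyridyl member's case and 30.2 kcal/mol in the 4-fluorophenyl member's: a difference of 1.1 kcal/mol, and the 2-pyridyl member lies lower.

The difference, the 4-fluorophenyl member's reaction energy less the 2-pyridyl member's, is what a formal exchange would cost or give: the 4-fluorophenyl member's reaction forwards together with the 2-pyridyl member's backwards.

On going from the gas phase to the conductor-like model of toluene the reaction energy of the 2-pyridyl member shifts by +1.3 kcal/mol, the one of the 4-fluorophenyl member by +1.2 kcal/mol; that takes the difference from +1.2 kcal/mol to +1.1 kcal/mol: a change of 0.1 kcal/mol.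

In this class, where 341 pairs of 235 reactions are counted, signs aside, the median is 0.9 kcal/mol for a reaction energy's shift and 0.2 kcal/mol for a difference's change, and 0.5 kcal/mol bounds the change in eight pairs out of ten; of 196 pairs with a lower member in the gas phase, that member is still the lower in the conductor-like model of toluene in 190, the other one in none, and the call is too close in 6; that count includes this pair.

If the pair is a new one of this class, the difference in the gas phase is kept as the estimate in the conductor-like model of toluene, with 0.5 kcal/mol either way covering eight cases out of ten; the lower member stays the lower in 190 of 196 pairs that can be ranked; for a single reaction energy the median shift is 0.9 kcal/mol, two times the difference's 0.2 kcal/mol or more; agreement between the two settings is counted; the accuracy of the continuum model is a separate matter.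

This pair: a change of 0.1 kcal/mol in the difference, within the 0.5 kcal/mol that covers eight pairs in ten; in the gas phase as in the conductor-like model of toluene, the lower reaction energy belongs to the 2-pyridyl member.

How often such an estimate holds was counted on some computed cases of the class; for further cases it may hold less often.

The gas-phase reaction energies are better taken from ωB97M-V/def2-TZVP, which on the same geometries gives +20.0 kcal/mol for the 2-pyridyl member and +20.5 kcal/mol for the 4-fluorophenyl member.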